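The forecaster reasoned that in `C(c1ccc(cc1)O)(/[CH:8]=[CH:5]/c1c(OCC2CCCCC2)cccc1O)=O.[cH:2]1[cH:6]o[cH:1][cH:9]1>>c1(c(cccc1OCC1CCCCC1)O)[C@H:5]1[C@H:8](C(=O)c2ccc(cc2)O)[C@@H:1]2O[C@H:6]1[CH:2]=[CH:9]2` the furan would act as the four-carbon partner and the alkene C8-C5 as the two-carbon partner. The forecaster was shown the drawings, the changing bonds, the method and the questions, but no number. It thought that the furan should be a reluctant partner because reaction would sacrifice the stabilisation of its ring. That loss should add to the barrier. The forecaster expected the ketone to polarise the alkene and to make C5 its electrophilic end. Electron flow from C6 into C5 should push charge toward C8 and onto the carbonyl oxygen, and the forecaster concluded that C5-C6 should be the more advanced bond. The aryl group on C5 was thought to oppose this in part. The forecaster assumed that this ring would donate electron density into the enone and reduce its electrophilicity. Reaction should also destroy the conjugation linking this ring, the alkene and the ketone, and these costs should add to the barrier. The forecaster judged that the aryl group would moderate the difference between the two new bonds without reversing it. It reasoned that the aryl group might stabilise developing character at C5 and favour some C8-C1 bonding, but it expected the polar preference to dominate. The forecaster argued that attractive contact between the bound partners would be partly lost at the saddle point. The forecaster reasoned from these costs to a value for the barrier in the gas phase with no catalyst, and it guessed a length for each of C5-C6 and C8-C1.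

In the drawn product, C5-C6 and C8-C1 are new bonds, and the ring oxygen bridges C6 and C1. C8-C5 turns into a single bond, C6-C2 and C9-C1 drop to single bonds, and C2-C9 turns into a double bond. The reaction is a Diels-Alder reaction. The neural network potential OrbMol v2 yielded both energies and geometries. The potential approximates ωB97M-V/def2-TZVPD. Energies and geometries both carry a correction from a small network trained on similar steps at the potential's target DFT level. Gas-phase electronic energy is meant, counted from the two partners' complex. The calculation arrives at a barrier that comes to 26.9 kcal/mol. The blind forecast of 27.0 kcal/mol for the barrier came out 0.1 kcal/mol too high. The energy balance of the step is an energy of reaction of -1.4 kcal/mol between the minima at either end. The barrier counts from one conformer and arrangement of the partners, and a lower one may exist.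

The optimised transition state has C5-C6 of length 2.02 Å at the transition state. The guess of 2.07 Å for C5-C6 proved 0.05 Å too long. The product structure has C5-C6 at 1.56 Å in the path's last minimum and C8-C1 at 1.57 Å at the path's product end. The charges and the Wiberg bond orders stem from GFN2-xTB. On this scale the transition state carries C5-C6 with a bond order of 0.42 in the transition state and C8-C1 with a bond order of 0.33. The alkene unit appears with C8-C5 with a bond order of 1.36. The furan ring shows C6-C2 with a bond order of 1.27, C2-C9 with a bond order of 1.57 and C9-C1 with a bond order of 1.30. Between the partners, the substrate has taken up electron density at the saddle point, and the furan has given up electron density at the transition state. C8-C1 in the transition state, 2.17 Å, is longer than C5-C6, 2.02 Å. The blind guess of 2.40 Å for C8-C1 at the transition state came out 0.23 Å too long. The carbonyl group on the alkene lies away from the diene (exo), and the other approach is not told here.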